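In `[CH:3]#[N+:5][O-:9].COC(=O)[C:6]#[C:4]C(F)(F)F>>COC(=O)[c:6]1[o:9][n:5][cH:3][c:4]1C(F)(F)F`, the bonds to be made are C3-C4 and O9-C6, and no bond is broken outright. The step drawn here, read from left to right, is a 1,3-dipolar cycloaddition of a nitrile oxide to an alkyne.

What does the left-hand molecule bring? `[CH:3]#[N+:5][O-:9]` is the nitrile oxide, a chain of three heavy atoms: C3, N5 and O9. C3 carries one hydrogen and is joined to N5 by a triple bond. N5 stands between C3 and O9 and bears the formal positive charge, and O9, at the end of the chain, bears the formal negative charge.

What does the other molecule bring? `COC(=O)[C:6]#[C:4]C(F)(F)F` is the alkyne, with its triple bond between C4 and C6. C6 carries a methyl ester group, attached through the carbonyl carbon. C4 carries a trifluoromethyl group. Each alkyne carbon has one substituent, and neither bears a hydrogen. Neither reactant contains a ring.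

Which end meets which? The labels pair C3 with C4, the carbon that carries the trifluoromethyl group, and O9 with C6, the carbon that carries the ester. The other pairing, C3 with C6, is not the step drawn here.

What becomes of the two triple bonds? C3-N5 and C4-C6 are each drawn triple on the left, and on the right each is a bond of a ring.

What is new in the product? `COC(=O)[c:6]1[o:9][n:5][cH:3][c:4]1C(F)(F)F` holds a five-membered ring, closed by the new bonds C3-C4 and O9-C6, and it carries no formal charges. In that ring, C3 bears the hydrogen, C4 the trifluoromethyl group and C6 the ester.

Counted from the separated molecules: electronic energies, gas phase, geometries from B3LYP-D3(BJ)/def2-SVP throughout. This step's barrier is 6.4 kcal/mol at B3LYP-D3(BJ)/def2-SVP and 10.8 kcal/mol at ωB97M-V/def2-TZVP: it moves by +4.4 kcal/mol. Among the 107 steps of its class computed alike the median move is +4.4 kcal/mol; between +3.4 kcal/mol and +6.1 kcal/mol lie eight of ten: this step lies inside that span. In eight of ten or more of these steps the class's median, added to the barrier at B3LYP-D3(BJ)/def2-SVP, gave the barrier at ωB97M-V/def2-TZVP to within 1.7 kcal/mol: on a next step of the class computed alike allow for that much. For this step too the sum came within the allowance: 10.8 kcal/mol, 0.0 kcal/mol from its barrier at ωB97M-V/def2-TZVP.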